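Two molecules meet here. In `[O-:3][N+:9]#[C:1]C1CC1` a cyclopropyl group sits on C1, and C1 is triple-bonded to N9, which carries O3 with its formal negative charge. In `CO/[CH:4]=[CH:8]/C#N` a methoxy group sits on C4 and a cyano group on C8, and C4 and C8 share a double bond. Each of these two carbons also carries one hydrogen.

Which end of one molecule goes to which end of the other? C1 and O3 can reach C4 and C8 in two ways. On the cyano-bearing carbon at oxygen path, C1-C4 forms and O3-C8 forms: `C1CC1[C:1]#[N+:9][O-:3].CO/[CH:4]=[CH:8]/C#N>>CO[C@@H:4]1[C:1](C2CC2)=[N:9][O:3][C@H:8]1C#N`. On the cyano-bearing carbon at carbon path, C1-C8 forms and O3-C4 forms: `C1CC1[C:1]#[N+:9][O-:3].CO/[CH:4]=[CH:8]/C#N>>CO[C@H:4]1[O:3][N:9]=[C:1](C2CC2)[C@@H:8]1C#N`. Each product is a ring of five atoms holding C1, N9, O3, C4 and C8. In the product of the cyano-bearing carbon at carbon path, C4 carries two oxygens, the methoxy oxygen and O3. In the other product, O3 sits on C8 beside the cyano group.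

What would one expect from the structures alone? The forecaster reasoned that the methoxy group would donate into the double bond and the cyano group would withdraw from it. The forecaster thought that this polarization would put the richest electron density at C8 and the positive end at C4. It reasoned that C1 would be the electrophilic end of the other molecule and that O3 would be its nucleophilic end. The forecaster argued that the electrophilic carbon should pair with the nucleophilic carbon, which would bring C1 to C8 and O3 to C4. The forecaster judged that electronics would decide between the two paths. The forecaster expected that the cyano-bearing carbon at carbon path would have the lower barrier and guessed a definite size for the gap between the two.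

Energies are given in electronic energy at ωB97M-V/def2-TZVP//B3LYP-D3(BJ)/def2-SVP in the gas phase, unless something else is named, and a barrier is counted from the separated molecules. On the barriers themselves, the blind forecast that the cyano-bearing carbon at carbon path would have the lower barrier holds: the barrier in electronic energy above the separated molecules at ωB97M-V/def2-TZVP//B3LYP-D3(BJ)/def2-SVP in the gas phase on the cyano-bearing carbon at carbon path, 11.0 kcal/mol, is lower than that on the cyano-bearing carbon at oxygen path, 18.3 kcal/mol. The blind forecast of 3.5 kcal/mol for the gap by which the cyano-bearing carbon at carbon path would lie below the other, both barriers taken in electronic energy above the separated molecules at ωB97M-V/def2-TZVP//B3LYP-D3(BJ)/def2-SVP in the gas phase, came out 3.8 kcal/mol too small.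

How do the two paths stand against each other? In the calculation, the barrier in electronic energy above the separated molecules at ωB97M-V/def2-TZVP//B3LYP-D3(BJ)/def2-SVP in the gas phase of the cyano-bearing carbon at oxygen path lies 7.3 kcal/mol above that of the cyano-bearing carbon at carbon path. The cyano-bearing carbon at carbon path is favoured over the cyano-bearing carbon at oxygen path, of the paths computed.

What do the two saddle points look like? At each transition state the reacting atoms form a ring of five atoms. Bond orders are Wiberg bond orders in the IAO basis, at B3LYP-D3(BJ)/def2-SVP. The transition state is early in both paths.

Take the cyano-bearing carbon at oxygen path. The optimised structure shows C1-C4 at 2.03 Å and O3-C8 at 2.32 Å at the transition state of the cyano-bearing carbon at oxygen path. C1-C4 is further along than O3-C8 at the transition state of the cyano-bearing carbon at oxygen path. On average the two forming bonds stand at 32% of their change in bond order at the transition state of the cyano-bearing carbon at oxygen path.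

Now the cyano-bearing carbon at carbon path. Its saddle point has C1-C8 at 2.19 Å and O3-C4 at 2.27 Å at the transition state of the cyano-bearing carbon at carbon path. On average the two forming bonds stand at 27% of their change in bond order.

How evenly do the two new bonds form on each path? Set side by side, the synchronicity at the transition state of the cyano-bearing carbon at carbon path, 0.88, is larger than that at the transition state of the cyano-bearing carbon at oxygen path, 0.73.

What of the two products? In the calculation, the reaction energy in electronic energy between the separate, relaxed molecules of the two sides at ωB97M-V/def2-TZVP//B3LYP-D3(BJ)/def2-SVP in the gas phase on the cyano-bearing carbon at oxygen path, -37.2 kcal/mol, is higher than that on the cyano-bearing carbon at carbon path, -47.0 kcal/mol.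

For a second look at the two barriers, the barrier in electronic energy above the separated molecules at B3LYP-D3(BJ)/def2-SVP in the gas phase on the cyano-bearing carbon at oxygen path, 13.3 kcal/mol, is higher than that on the cyano-bearing carbon at carbon path, 7.5 kcal/mol.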